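Start at the reactant end of the path, where you have the two partners as drawn: `[H]/[N:2]=[CH:7]/[CH2:5][CH2:4]N.O=[CH:8]O>>N[CH2:4][CH:7]([NH2:2])[CH2:5][C:8](=O)O`. One partner, `[H]/[N:2]=[CH:7]/[CH2:5][CH2:4]N`, is a chain of C7, C5 and C4, with N2 doubly bonded to C7 and an amino group on C4. The other, `O=[CH:8]O`, has C8 carrying H8, a carbonyl oxygen and a hydroxyl group.

Compare the two sides with me. C5 and C4 are bonded on the left and apart on the right, so C5-C4 breaks. C4 is bonded to C7 on the right, so C7-C4 forms. C5 is bonded to C8 on the right, so C5-C8 forms, a new bond between the two partners. H8 has left C8 and stands on N2, so C8-H8 breaks and N2-H8 forms. C7-N2 drops to a single bond. C8 keeps its carbonyl oxygen and its hydroxyl group, and the amino group stays on C4. That makes three bonds that form and two that break, and the reacting atoms form a ring of six atoms at the transition state.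

A word on the numbers now. What follows is electronic energy at B3LYP-D3(BJ)/def2-SVP in the gas phase wherever nothing else is named, with each barrier counted from the complex of the two partners. By bond order is meant the Wiberg bond order in the IAO basis, by charge the IAO charge.

Where on the path does the transition state lie? The transition state comes at 49% of the stretch of the path in which the bonds change, and judged by how far the bond changes have come at the transition state, 53% on average (under 40% early, over 60% late), the transition state is central; the per cent of the stretch says where it lies on the way, which is another measure.

Stop at that point and look at H8, bonded to C8 on the left and to N2 on the right, and at C4, bonded to C5 on the left and to C7 on the right. 49% into the stretch of the path in which the bonds change, the electronic energy at B3LYP-D3(BJ)/def2-SVP in the gas phase stands at 86.2 kcal/mol above the complex of the two partners; C5-C8 is 2.56 Å long (bond order 0.22), N2-H8 is 1.16 Å long (0.59), C7-C4 is 2.13 Å long (0.35), C8-H8 is 1.61 Å long (0.30), C5-C4 is 2.35 Å long (0.23). The saddle point gives the step an 86.2 kcal/mol barrier in electronic energy above the complex of the two partners at B3LYP-D3(BJ)/def2-SVP in the gas phase. The same saddle point carries a 92.2 kcal/mol barrier in electronic energy above the complex of the two partners at ωB97M-V/def2-TZVP//B3LYP-D3(BJ)/def2-SVP in the gas phase.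

And how does C7-C4 stand against its neighbours at the saddle point? At the transition state, C7-C4 is less advanced than N2-H8, and at the transition state, C5-C4 is further along than C7-C4.

The path runs in one stage. Do the bonds change together or one after the other? Along the path C5-C4 changes before C7-C4, and along the path C5-C4 changes before C5-C8.

Now take H8 again, the atom that passes from C8 to N2. Do its two bonds change together? Along the path C8-H8 and N2-H8 change together, and along the path N2-H8 changes before C5-C8.

At what point of the stretch does each carbon-carbon bond reach its midpoint? C5-C4 reaches half of its change at 31% of the stretch of the path in which the bonds change, C7-C4 reaches half of its change at 58% of that stretch, and C5-C8 reaches half of its change at 66% of that stretch.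

Go on now and look at C7-C4 and C5-C8. 98% into the stretch of the path in which the bonds change, the electronic energy at B3LYP-D3(BJ)/def2-SVP in the gas phase stands at 26.0 kcal/mol above the complex of the two partners; C5-C8 is 1.96 Å long (bond order 0.79), N2-H8 is 1.02 Å long (0.91), C7-C4 is 1.67 Å long (0.90), C8-H8 is 2.16 Å long (0.02), C5-C4 is 2.56 Å long (0.01). The point at 98% of that stretch is not the path's end: its energy stands 46.3 kcal/mol above the minimum at the product end of the path. The step has a reaction energy of -20.3 kcal/mol in electronic energy between the minima at the two ends of the path at B3LYP-D3(BJ)/def2-SVP in the gas phase.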